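The forecaster saw the drawn structures, the bonds that change and the question put to it, and it saw no number of the calculation. The reaction as drawn is `COC(=O)[C@@]1(OC(C)=O)C[C@@:2]2(C)[N:5]=[N:9][C@@H:4]1[N:1]=[N:3]2>>COC(=O)[C@@]1(OC(C)=O)C[C:2](C)=[N:5][N:9]=[CH:4]1.[N:1]#[N:3]`. As drawn, from left to right, this step is a retro-Diels-Alder loss of dinitrogen from the bicyclic adduct of an azine and an alkene.

The reactant is a bicycle with two bridgehead carbons, C2 and C4, and three bridges join them. One bridge is the doubly bonded nitrogen pair N3 and N1, with N3 on C2 and N1 on C4. A second bridge is the doubly bonded nitrogen pair N5 and N9, with N5 on C2 and N9 on C4. The third bridge holds two carbons: a methylene group on C2 and a quaternary carbon on C4. That quaternary carbon carries the methyl ester group and the acetate group. C2 is therefore bonded to N3, N5, the methylene carbon and a methyl group, while C4 is bonded to N1, N9, the quaternary carbon and a hydrogen. Each ring of the bicycle has six atoms. Two bonds break, C2-N3 and N1-C4, and N1 and N3 leave as dinitrogen. The remaining ring holds six atoms: C2, N5, N9, C4, the quaternary carbon and the methylene carbon. In that ring C2-N5 and C4-N9 rise to double bonds, and N9-N5 drops to a single bond, while in the departing pair N3-N1 rises to a triple bond.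

From these structures the forecaster reasoned that the driving force should be large. It reasoned that two weak carbon-nitrogen single bonds would give way to free dinitrogen and a conjugated ring. On such a strongly downhill path the transition state should come early, and the barrier should be low. Both breaking bonds were expected to stretch only moderately beyond their equilibrium values. The forecaster argued that the methyl-bearing C2 could better support partial radical or cationic character. C2-N3 was thought to be the more advanced bond for that reason. N1-C4, at the methine carbon C4, was expected to lag somewhat and to stay somewhat shorter.

The calculation comes next. For the energies, unless something else is named, an energy here is an electronic energy at B3LYP-D3(BJ)/def2-TZVP on geometries from B3LYP-D3(BJ)/def2-SVP in the gas phase, and a barrier is counted from the minimum at the reactant end of the path.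

What lies between the two ends of the path? The transition state has a single imaginary frequency of 518i cm-1. The path runs in one stage. Reaching the transition state costs a barrier of 7.0 kcal/mol in electronic energy above the minimum at the reactant end of the path at B3LYP-D3(BJ)/def2-TZVP//B3LYP-D3(BJ)/def2-SVP in the gas phase. The blind forecast of 10.0 kcal/mol for the barrier in electronic energy above the minimum at the reactant end of the path at B3LYP-D3(BJ)/def2-TZVP//B3LYP-D3(BJ)/def2-SVP in the gas phase came out 3.0 kcal/mol too high. The energy balance of the step is a reaction energy in electronic energy between the minima at the two ends of the path at B3LYP-D3(BJ)/def2-TZVP//B3LYP-D3(BJ)/def2-SVP in the gas phase that comes to -41.1 kcal/mol.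

How long are the breaking bonds at the transition state? The bridge at C2 starts with C2-N3 at 1.49 Å at the reactant end of the path and reaches C2-N3 at 1.81 Å at the transition state. The forecast of 2.00 Å for C2-N3 came out 0.19 Å too long. The bridge at C4 starts with N1-C4 at 1.48 Å at the reactant end of the path and reaches N1-C4 at 1.79 Å at the transition state. The forecast of 1.85 Å for N1-C4 came out 0.06 Å too long, which counts as a hit. Side by side, C2-N3 at the transition state, 1.81 Å, and N1-C4, 1.79 Å, are about the same.

As for the electrons, the charges are IAO charges and the bond orders are of Wiberg's kind, in the IAO basis, at B3LYP-D3(BJ)/def2-SVP. The two breaking bonds show a C2-N3 bond order of 0.56 at the transition state and an N1-C4 bond order of 0.59. The six-membered ring has a C2-N5 bond order of 1.24, a C4-N9 bond order of 1.26 and an N9-N5 bond order of 1.56. The departing nitrogen pair has an N3-N1 bond order of 2.34. N3 holds -0.11 e on N3 at the reactant end of the path and -0.06 e on N3 at the transition state. N1 holds -0.10 e on N1 at the reactant end of the path and -0.04 e on N1 at the transition state.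

How far has each breaking bond come? C2-N3 stands at 42% of its change in bond order, and N1-C4 stands at 40% of its change in bond order. The two breaking bonds have made 41% of their change in bond order on average. Along the path C2-N3 and N1-C4 change together, and C2-N3 and N1-C4 are about equally far along at the transition state. Of the stretching of the two breaking bonds in the imaginary mode, C2-N3 makes up 51%. On the position of the transition state along the path, the blind forecast that the transition state would be early does not hold: this is a central transition state.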